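Bonds to make in `N#CC[C:1]#[N+:3][S-:8].COC(=O)[C:5](SC)=[CH2:6]>>COC(=O)[C@:5]1(SC)[S:8][N:3]=[C:1](CC#N)[CH2:6]1`: C1-C6 and S8-C5. Bonds to break outright: none. The other changes are changes of order: C1-N3 goes from triple to double as drawn, and C6-C5 drops to a single bond.

Left partner: a nitrile sulfide. C1 carries a cyanomethyl group and is triple-bonded to N3, N3 has a formal plus charge, and S8 at the end of the chain has a formal minus charge. C1, N3 and S8 make a chain of three atoms, and the new bonds go on at its two ends.

Right partner: an acrylic ester with a methylthio group. C5 carries the ester group and the methylthio group, C6 is a methylene end, and the double bond joins them. The pairing as drawn is C1 to the methylene end C6, and S8 to the substituted carbon C5. Three chain atoms and two alkene atoms, with both new bonds made in the same step, give a five-membered ring. This is a cycloaddition.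

Now the product, `COC(=O)[C@@:5]1(SC)[CH2:6][C:1](CC#N)=[N:3][S:8]1`. The ring runs C5, S8, N3, C1, C6 and back to C5. N3 is double-bonded to C1 and singly bonded to S8, the formal charges are gone, and the product is neutral as drawn. C1 keeps its cyanomethyl group, and the cyano group is untouched. C5 has four different neighbours in the product: S8, C6, the ester carbon and the methylthio sulfur. That is a stereocentre, drawn as one configuration. Two sulfur atoms now sit on C5, one in the ring and one outside it.

Note for later: the saddle point of this step has the ester carbonyl group s-trans to the reacting double bond. How high is it?

Each number in a solvent rests on single points at the gas-phase geometries, in electronic energy at B3LYP-D3(BJ)/def2-SVP, and is set against the gas phase; the barrier is counted from the complex of the two partners; up to 0.5 kcal/mol counts as about the same.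

For these two partners closing the ring, the calculation finds a barrier of 6.5 kcal/mol in the gas phase.

With the conductor-like model, acetonitrile raises the barrier by 0.3 kcal/mol; toluene raises it by 0.1 kcal/mol: both count as about the same as in the gas phase.

With SMD, acetonitrile raises the barrier by 0.5 kcal/mol; toluene raises it by 0.4 kcal/mol: both count as about the same as in the gas phase.

Which of the two continuum models is used, the conductor-like one or SMD, moves the barrier by no more than 0.5 kcal/mol for either solvent.

By charge is meant the IAO charge.

The labelled atoms as drawn are C1, N3 and S8 of the nitrile sulfide and C5 and C6 of the alkene: C1-C6 and S8-C5 form, C1-N3 goes from triple to double, and C6-C5 drops to a single bond.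

The labelled atoms bear about as much charge, whatever its sign, at the transition state as at the reactant end of the path.

Of every 100 steps computed alike whose labelled atoms bear about as much charge, signs aside, at the transition state, acetonitrile in the conductor-like model lowers the barrier in 51, leaves it about the same in 33 and raises it in 16: this step is one of the 33 with about the same barrier; in SMD acetonitrile leaves this step's barrier about the same.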